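`[CH:7]#[N+:3][O-:1].COC(=O)[C:9](CO)=[CH2:6]`

Student: When the five-membered ring closes here, what happens to each bond along the way, and how high is the hill?

Tutor: Start with the bonds. C7-C6 forms and O1-C9 forms; those are the two new bonds. Now the molecules that carry these atoms. One is `[CH:7]#[N+:3][O-:1]`, a chain of three heavy atoms: C7 with its hydrogen at one end, N3 with a formal positive charge in the middle, O1 with a formal negative charge at the other end. Its companion is `COC(=O)[C:9](CO)=[CH2:6]`, an alkene whose C6 is a plain methylene end, while C9 bears both the methyl ester group and the hydroxymethyl group. Join the ends of the chain to the two alkene carbons and you get `COC(=O)[C@@:9]1(CO)[O:1][N:3]=[CH:7][CH2:6]1`. In that product C9 is a ring carbon holding four different neighbours, and C6 is a ring methylene group. C7-N3 drops to a double bond, and C6-C9 drops to a single bond. In the transition state the reacting atoms form a ring of five atoms, and the calculation has the ester carbonyl group s-cis to the reacting C6-C9 double bond.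

That leaves three open questions. How high is the barrier? Where on the path does the transition state lie? Do the two new bonds change as a pair or in sequence?

Two conventions are needed at this point. For the energies, unless something else is named, an energy here is an electronic energy at B3LYP-D3(BJ)/def2-SVP in the gas phase, and a barrier is counted from the complex of the two partners. For the bonds, the bond orders are of Wiberg's kind, in the IAO basis.

The height comes out as a 14.7 kcal/mol barrier in electronic energy above the complex of the two partners at B3LYP-D3(BJ)/def2-SVP in the gas phase. A second level on the same geometry gives a 17.3 kcal/mol barrier in electronic energy above the complex of the two partners at ωB97M-V/def2-TZVP//B3LYP-D3(BJ)/def2-SVP in the gas phase. As for the position of the top, the transition state comes at 25% of the stretch of the path in which the bonds change.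

Now walk on past the top and keep your eye on two distances: the one between C7 and the methylene carbon C6, and the one between O1 and the substituted carbon C9. In the middle of the stretch the molecule looks like this: 50% into the stretch of the path in which the bonds change, the electronic energy at B3LYP-D3(BJ)/def2-SVP in the gas phase stands at 3.4 kcal/mol above the complex of the two partners; C7-C6 is 1.76 Å long (bond order 0.76), O1-C9 is 2.35 Å long (0.36).

Set the two lengths and the two bond orders side by side there, and the question of sequence is ready for its answer. According to the calculation, along the path C7-C6 changes before O1-C9.

What remains is the product end. Look again at the same two contacts, and at where the energy now stands relative to the starting complex: 98% into the stretch of the path in which the bonds change, the electronic energy at B3LYP-D3(BJ)/def2-SVP in the gas phase stands at 29.0 kcal/mol below the complex of the two partners; C7-C6 is 1.51 Å long (bond order 1.00), O1-C9 is 1.63 Å long (0.80).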